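How far apart lie the barriers of the two ways in which `C#CCC(=O)OC` can join `C[N-][N+]#CC(F)(F)F`? In the labelled drawing `C[N-:4][N+:5]#[C:7]C(F)(F)F`, N4 bears the methyl group and a formal negative charge, N5 bears a formal positive charge, and C7 is triple-bonded to N5 and carries the trifluoromethyl group. The other molecule, `COC(=O)C[C:3]#[CH:9]`, has a carbon-carbon triple bond between C3, which carries a methylene group joined to the ester group, and C9, the terminal carbon with its hydrogen. The atoms N4 and C7 of the one molecule meet C3 and C9 of the other, and two pairings are open.

On the substituted carbon at nitrogen path, drawn as `C[N-:4][N+:5]#[C:7]C(F)(F)F.COC(=O)C[C:3]#[CH:9]>>COC(=O)C[c:3]1[n:4](C)[n:5][c:7](C(F)(F)F)[cH:9]1`, C7-C9 forms and N4-C3 forms. The ring of five atoms in `COC(=O)C[c:3]1[cH:9][c:7](C(F)(F)F)[n:5][n:4]1C` has C3, with its side chain, bonded to N4. On the substituted carbon at carbon path, drawn as `C[N-:4][N+:5]#[C:7]C(F)(F)F.COC(=O)C[C:3]#[CH:9]>>COC(=O)C[c:3]1[c:7](C(F)(F)F)[n:5][n:4](C)[cH:9]1`, the pairing is crossed: C7-C3 forms and N4-C9 forms. The ring of five atoms in `COC(=O)C[c:3]1[cH:9][n:4](C)[n:5][c:7]1C(F)(F)F` has C3 bonded to C7, the carbon that carries the trifluoromethyl group.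

How far have the new bonds come at each transition state, how high is each barrier, and do the two new bonds of a path change at one pace? In both paths the reacting atoms form a ring of five atoms at the transition state. Progress is counted in bond order, and by bond order is meant the Wiberg bond order in the IAO basis, at B3LYP-D3(BJ)/def2-SVP. C7-C9 stands at 19% of its change in bond order at the transition state of the substituted carbon at nitrogen path, and N4-C3 stands at 11% of its change in bond order. In the crossed pairing, C7-C3 stands at 16% of its change in bond order at the transition state of the substituted carbon at carbon path, and N4-C9 stands at 16% of its change in bond order.

The height of each barrier comes next. What follows is electronic energy at ωB97M-V/def2-TZVP on geometries from B3LYP-D3(BJ)/def2-SVP in the gas phase, with each barrier counted from the separated molecules, wherever nothing else is named. In the calculation, the barrier in electronic energy above the separated molecules at ωB97M-V/def2-TZVP//B3LYP-D3(BJ)/def2-SVP in the gas phase on the substituted carbon at nitrogen path, 6.1 kcal/mol, and that on the substituted carbon at carbon path, 6.6 kcal/mol, are about the same. As for the gap, the barrier in electronic energy above the separated molecules at ωB97M-V/def2-TZVP//B3LYP-D3(BJ)/def2-SVP in the gas phase of the substituted carbon at carbon path and that of the substituted carbon at nitrogen path lie 0.5 kcal/mol apart, which counts as about the same. The substituted carbon at nitrogen path and the substituted carbon at carbon path lie too close to name a winner.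

What sets the two transition states apart? Where on the path does each one stand? The transition state is early in both paths. How much of the bond change has each made on average? The mean share of their change in bond order that the two forming bonds have made at the transition state of the substituted carbon at nitrogen path, 15%, and that at the transition state of the substituted carbon at carbon path, 16%, are about the same. How evenly do the two new bonds of each path progress? The synchronicity at the transition state of the substituted carbon at carbon path, 0.98, is larger than that at the transition state of the substituted carbon at nitrogen path, 0.72. For the crossed pairing the two bonds can be compared directly: at the transition state of the substituted carbon at carbon path, C7-C3 and N4-C9 are about equally far along.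

The two products hold the same atoms in a different arrangement. For these two products, the reaction energy in electronic energy between the separate, relaxed molecules of the two sides at ωB97M-V/def2-TZVP//B3LYP-D3(BJ)/def2-SVP in the gas phase on the substituted carbon at nitrogen path, -120.4 kcal/mol, is lower than that on the substituted carbon at carbon path, -118.8 kcal/mol. One further comparison stands beside these: the barrier in electronic energy above the separated molecules at B3LYP-D3(BJ)/def2-SVP in the gas phase on the substituted carbon at nitrogen path, 0.5 kcal/mol, and that on the substituted carbon at carbon path, 1.0 kcal/mol, are about the same.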